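Reading the groups off the drawing of this one: `c1ccc(-c2ccccc2[C:10]2=[CH:8][C:7](=[O:3])[C:5](=[O:9])[O:4]2)nc1>>c1ccc(-c2ccccc2[C:10]([CH:8]=[C:7]=[O:3])=[O:4])nc1.[C-:5]#[O+:9]`. As drawn, from left to right, this step is a loss of carbon monoxide from a furan-2,3-dione to an alpha-oxoketene. The reactant is a five-membered ring made of O4, C5, C7, C8 and C10. C10 carries the ring's one substituent, an aryl group: a phenyl ring joined directly to C10, with a pyridine ring on the ortho position of that phenyl, attached through the pyridine carbon next to nitrogen. That aryl group holds none of the bonds that change, so its two rings stay as drawn on both sides of the arrow. C8, the ring neighbour of C10, bears one hydrogen and is double-bonded to C10. C7 is bonded to C8, C5 and O3, with O3 as a ketone oxygen. C5 is bonded to C7, the ring oxygen O4 and O9, with O9 as a carbonyl oxygen. Note for later: C5 and C7 are adjacent carbonyl carbons, and O4 links C5 to C10, which closes the ring.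

Now the bonds. Two bonds break, and C5 is in each of them: O4-C5 and C5-C7. The ring opens, and C5 departs with O9 as carbon monoxide, the small product; C5-O9 becomes the triple bond of that molecule. In the remaining skeleton, O4-C10 rises to a double bond. C8-C10 drops to a single bond. C7-C8 rises to a double bond. The new organic molecule is open-chain: C10 is now a ketone carbon bearing O4, the aryl group and C8, and C8, with its hydrogen, carries the ketene unit made of C7 and O3. Counted from the reactant at its lowest located minimum; in this class one molecule passes through the saddle point; all at B3LYP-D3(BJ)/def2-SVP, geometries and harmonic frequencies too, as an ideal gas at 298.15 K and 1 atm. From electronic to Gibbs free energy a barrier adds three changes: zero-point energy, thermal enthalpy, and entropy times minus the temperature. A correction of -4.1 kcal/mol leads from 28.7 kcal/mol in electronic energy to 24.6 kcal/mol in free energy. The entropy term alone comes to -1.9 kcal/mol: a single molecule keeps its translation and nearly all its rotation on the way to the saddle point. 313 reactions counted for the class: a median correction of -4.0 kcal/mol, four in five between -4.5 kcal/mol and -3.2 kcal/mol; here it lies inside that range. Among these reactions a correction of -4.0 kcal/mol brought the electronic barrier to the one in free energy, within a margin of 0.8 kcal/mol, in at least four cases in five. Here: 24.7 kcal/mol with the median correction, 24.6 kcal/mol by the calculation: 0.1 kcal/mol apart, inside the margin.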